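`Br[C@@H:1]1[CH:5]=[CH:3][O:9]1>>Br/[CH:1]=[CH:5]\[CH:3]=[O:9]`

`C[Si](C)(C)[C@H:1]1[CH:5]=[CH:3][O:9]1>>C[Si](C)(C)/[CH:1]=[CH:5]\[CH:3]=[O:9]`

The two reactions shown share their class: either one, taken from left to right as drawn, is a four-electron ring opening of a 2H-oxete.

The bromo member and the trimethylsilyl member both start from a four-membered ring with one oxygen and one carbon-carbon double bond, and both end in an open chain with an aldehyde at one end. The ring atoms in order are C1, C5, C3 and O9, with C3-C5 as the double bond. The O9-C1 bond is gone from the right-hand side. C3-C5 drops to a single bond, while O9-C3 and C5-C1 each rise to a double bond; these are the two double bonds that the right-hand side has and the left-hand side has not. The one group changed sits on C1: a bromine atom in the bromo member, a trimethylsilyl group, attached through silicon, in the trimethylsilyl member. On both sides it stands directly on C1, an atom whose bonds change: on the left-hand side C1 is the ring carbon bonded to O9, on the right-hand side the chain end opposite O9.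

Neither the level nor the medium changes: each number is a reaction energy at B3LYP-D3(BJ)/def2-SVP in the gas phase; lower means more negative or less positive, and a lower member is named only where the two differ by more than 1.0 kcal/mol; reactants and products keep the structures optimised at B3LYP-D3(BJ)/def2-SVP, where their harmonic frequencies are computed as well; one definition serves both members: right-hand side less left-hand side, taken between the reactant and the product, each at its lowest located minimum; the conditions behind a free energy are an ideal gas at 1 atm for each molecule, and 298.15 K.

In electronic energy, -28.7 kcal/mol is computed as the reaction energy of the bromo member, -30.0 kcal/mol as that of the trimethylsilyl member; the two differ by 1.3 kcal/mol, with the trimethylsilyl member the lower.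

For the reaction energy in free energy the calculation returns -30.0 kcal/mol for the bromo member and -30.4 kcal/mol for the trimethylsilyl member; neither is named as the lower, since 0.4 kcal/mol is too close to call.

Subtracting the bromo member's reaction energy from the trimethylsilyl member's gives the energy of a formal exchange: the trimethylsilyl member's reaction forwards, the bromo member's backwards.

The step from electronic energy to free energy changes the reaction energy of the bromo member by -1.3 kcal/mol and that of the trimethylsilyl member by -0.4 kcal/mol; with its sign, the difference is -1.3 kcal/mol before and -0.4 kcal/mol after the change, 0.9 kcal/mol apart.

In this class, where 368 pairs of 264 reactions are counted, 0.4 kcal/mol is the median size of a difference's change, 1.4 kcal/mol that of a reaction energy's shift; in eight pairs out of ten the change is 0.7 kcal/mol or less; of 303 pairs with a lower member in electronic energy, that member is still the lower in free energy in 290, the other one in none, and the call is too close in 13; that count includes this pair.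

In the case of one more pair from this class, carry the difference in electronic energy over unchanged; eight times out of ten the difference in free energy lies within 0.7 kcal/mol of that; the lower member stays the lower in 290 of 303 pairs that can be ranked; one reaction energy alone shifts by 1.4 kcal/mol in the median, at least double the 0.4 kcal/mol of a difference; the counts compare one setting with the other and give no verdict on the harmonic treatment.

The rule, applied to this pair, misses by 0.9 kcal/mol, outside the 0.7 kcal/mol allowed; the trimethylsilyl member lies lower in electronic energy, while in free energy no lower member can be named.

How often such an estimate holds was counted on some computed cases of the class; for further cases it may hold less often.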